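Both paths start from the same two molecules, the sulfonyl azide `[N-]=[N+]=NS(=O)(=O)c1ccccc1` and allene `C=C=C`, and both join the ends of the azide chain to two neighbouring carbons of the allene. In the labelled azide `O=S(=O)(c1ccccc1)[N:1]=[N+:7]=[N-:2]`, N1 carries the sulfonyl group, N7 is the central nitrogen with the formal positive charge, and N2 is the terminal nitrogen with the formal negative charge. In the labelled allene `C=[C:3]=[CH2:5]`, C3 is the central carbon and C5 a methylene end. Two bonds form on each path, and each product has a ring of five atoms, with the third allene carbon left outside the ring as a methylene group on C3. In both products, N1-N7 drops to a single bond and C3-C5 drops to a single bond.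

The fork lies in which nitrogen end meets which carbon. In `O=S(=O)(c1ccccc1)[N:1]=[N+:7]=[N-:2].C=[C:3]=[CH2:5]>>C=[C:3]1[N:1](S(=O)(=O)c2ccccc2)[N:7]=[N:2][CH2:5]1`, N1-C3 and N2-C5 form, and the product `C=C1CN=NN1S(=O)(=O)c1ccccc1` has the sulfonyl-bearing nitrogen bonded to the ring carbon that carries the methylene group. This is the substituted carbon at substituted nitrogen path. In `O=S(=O)(c1ccccc1)[N:1]=[N+:7]=[N-:2].C=[C:3]=[CH2:5]>>C=[C:3]1[N:2]=[N:7][N:1](S(=O)(=O)c2ccccc2)[CH2:5]1`, N1-C5 and N2-C3 form, and the product `C=C1CN(S(=O)(=O)c2ccccc2)N=N1` has the terminal nitrogen bonded to that carbon. This is the substituted carbon at terminal nitrogen path.

Three questions are open. How far have the new bonds come at each transition state? How high is each barrier? Do the two transition states differ in the way their bonds form?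

By bond order is meant the Wiberg bond order in the IAO basis, at B3LYP-D3(BJ)/def2-SVP. The reacting atoms form a ring of five atoms at each transition state. For the pairing of N1 with C3, N1-C3 stands at 26% of its change in bond order at the transition state of the substituted carbon at substituted nitrogen path, and N2-C5 stands at 35% of its change in bond order. With N1 paired to C5 on the rival path, N1-C5 stands at 30% of its change in bond order at the transition state of the substituted carbon at terminal nitrogen path, and N2-C3 stands at 30% of its change in bond order.

The energies come next. The setting, unless another is named: electronic energy, ωB97M-V/def2-TZVP//B3LYP-D3(BJ)/def2-SVP, the gas phase, with a barrier measured from the separated molecules. From the substituted carbon at terminal nitrogen path to the substituted carbon at substituted nitrogen path the barrier in electronic energy above the separated molecules at ωB97M-V/def2-TZVP//B3LYP-D3(BJ)/def2-SVP in the gas phase goes down by 1.9 kcal/mol, from 22.4 kcal/mol to 20.5 kcal/mol. On this gap, the substituted carbon at substituted nitrogen path is favoured over the substituted carbon at terminal nitrogen path, of the paths computed.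

What sets the two transition states apart? Their place along the reaction path comes up for inspection, and the transition state is early in both paths. Set side by side, the mean share of their change in bond order that the two forming bonds have made at the transition state of the substituted carbon at terminal nitrogen path, 30%, and that at the transition state of the substituted carbon at substituted nitrogen path, 31%, are about the same. Within each structure, the balance of the two new bonds is the next question. N2-C3 and N1-C5 are about equally far along at the transition state of the substituted carbon at terminal nitrogen path. Across the pair of structures, the synchronicity at the transition state of the substituted carbon at substituted nitrogen path, 0.85, is smaller than that at the transition state of the substituted carbon at terminal nitrogen path, 0.99.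

And the two products? The reaction energy in electronic energy between the separate, relaxed molecules of the two sides at ωB97M-V/def2-TZVP//B3LYP-D3(BJ)/def2-SVP in the gas phase on the substituted carbon at terminal nitrogen path, -41.7 kcal/mol, and that on the substituted carbon at substituted nitrogen path, -41.1 kcal/mol, are about the same. Finally, for the same pair of transition states, the barrier in electronic energy above the separated molecules at B3LYP-D3(BJ)/def2-SVP in the gas phase on the substituted carbon at terminal nitrogen path, 16.2 kcal/mol, is higher than that on the substituted carbon at substituted nitrogen path, 13.9 kcal/mol.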